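Read from the labels in `CC(C)(C)[C:1]1=[CH:3][S:9][C:8](C)(C)[CH:5]=[CH:2]1>>CC(C)(C)/[C:1](=[CH:2]/[CH:5]=[C:8](C)C)[CH:3]=[S:9]`, one bond has to break, S9-C8, and no new bond forms between atoms that were apart. The rest is a shift of the bonding along the ring atoms. S9-C3 rises to a double bond, C8-C5 rises to a double bond and C2-C1 rises to a double bond, while C5-C2 drops to a single bond and C1-C3 drops to a single bond. The ring as drawn has six atoms, with a tert-butyl group on C1 and two methyl groups on C8; in the open chain these groups stay on the same carbons. The step drawn here, read from left to right, is a six-electron ring opening of a 2H-thiopyran, in which the bond from sulfur to the saturated ring carbon breaks, to an open-chain thiocarbonyl compound with a cis middle double bond.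

The saddle point and the minima on both sides were optimised at B3LYP-D3(BJ)/def2-SVP; each other level named below is a single point on those geometries. Two questions stand open for this one saddle point. How high does it lie above the ring, and how far does that figure differ from level to level? Unless something else is named, an energy here is an electronic energy at B3LYP-D3(BJ)/def2-SVP in the gas phase, and a barrier is counted from the reactant at its lowest located minimum.

The climb out of the ring comes to a 25.3 kcal/mol barrier above the reactant at its lowest located minimum, in electronic energy at B3LYP-D3(BJ)/def2-SVP in the gas phase. A single point that changes the basis set alone yields a 25.6 kcal/mol barrier above the reactant at its lowest located minimum, in electronic energy at B3LYP-D3(BJ)/def2-TZVP//B3LYP-D3(BJ)/def2-SVP in the gas phase. The next level gives a 24.5 kcal/mol barrier above the reactant at its lowest located minimum, in electronic energy at B3LYP/6-31G(d)//B3LYP-D3(BJ)/def2-SVP in the gas phase. The remaining level shares that basis set and gives a 31.4 kcal/mol barrier above the reactant at its lowest located minimum, in electronic energy at M06-2X/6-31G(d)//B3LYP-D3(BJ)/def2-SVP in the gas phase.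

Now the reaction energies, taken in the same order of levels. Between the ring and the open chain, the calculation finds a 15.5 kcal/mol reaction energy between the reactant and the product, each at its lowest located minimum, in electronic energy at B3LYP-D3(BJ)/def2-SVP in the gas phase. The single point with the changed basis set returns a 15.3 kcal/mol reaction energy between the reactant and the product, each at its lowest located minimum, in electronic energy at B3LYP-D3(BJ)/def2-TZVP//B3LYP-D3(BJ)/def2-SVP in the gas phase. The next level returns a 10.8 kcal/mol reaction energy between the reactant and the product, each at its lowest located minimum, in electronic energy at B3LYP/6-31G(d)//B3LYP-D3(BJ)/def2-SVP in the gas phase. The remaining one comes to a 20.5 kcal/mol reaction energy between the reactant and the product, each at its lowest located minimum, in electronic energy at M06-2X/6-31G(d)//B3LYP-D3(BJ)/def2-SVP in the gas phase.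

Each barrier can now be set beside the one at the level of the optimised geometries, again in the same order. Set against B3LYP-D3(BJ)/def2-SVP, B3LYP-D3(BJ)/def2-TZVP//B3LYP-D3(BJ)/def2-SVP moves the barrier, counted from the reactant at its lowest located minimum, by 0.3 kcal/mol, which counts as about the same, both in electronic energy in the gas phase. Then, set against B3LYP-D3(BJ)/def2-SVP, B3LYP/6-31G(d)//B3LYP-D3(BJ)/def2-SVP moves the barrier, counted from the reactant at its lowest located minimum, by 0.8 kcal/mol, which counts as about the same, both in electronic energy in the gas phase. And set against B3LYP-D3(BJ)/def2-SVP, M06-2X/6-31G(d)//B3LYP-D3(BJ)/def2-SVP raises the barrier, counted from the reactant at its lowest located minimum, by 6.1 kcal/mol, both in electronic energy in the gas phase.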